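`Fc1cccc([N:1]=[N+:5]=[N-:8])c1.COC(=O)[CH:9]=[CH2:7]>>COC(=O)[C@H:9]1[N:8]=[N:5][N:1](c2cccc(F)c2)[CH2:7]1`

`Fc1cccc([N:1]=[N+:5]=[N-:8])c1.N#CC[CH:9]=[CH2:7]>>N#CC[C@H:9]1[N:8]=[N:5][N:1](c2cccc(F)c2)[CH2:7]1`

Each of the two reactions drawn here, read from left to right, is a 1,3-dipolar cycloaddition of an azide to an alkene.

Same in both: the azide, meta-fluorophenyl azide, with the aryl ring on N1, N5 in the middle of the azide chain and N8 at its free end. Same too: the reacting alkene unit, with C7 as a methylene end, double-bonded to C9, which carries one hydrogen and the group that varies.

Bond changes, once for both members: two new bonds form, N1-C7 and N8-C9. As drawn, no bond breaks outright. C7-C9 drops to a single bond, and N1-N5 drops to a single bond.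

The one change sits directly on C9, an atom that gains a bond. The methoxycarbonyl member's alkene is methyl acrylate, so the ester carbon is bonded straight to C9. The cyanomethyl member's alkene is allyl cyanide, so a methylene carbon is bonded to C9, and that carbon carries the cyano group.

Each product has a five-membered ring made of N1, N5, N8, C9 and C7, with a double bond between N5 and N8. The aryl ring stays on N1, and C7 is a ring methylene between N1 and C9. C9 is bonded to N8 and keeps the varied group: the methoxycarbonyl group in one product, the cyanomethyl group in the other.

The numbers compared are barriers at B3LYP-D3(BJ)/def2-SVP in the gas phase; gaps of 1.0 kcal/mol or less are left uncalled; one set of geometries, from B3LYP-D3(BJ)/def2-SVP, serves both kinds of energy, and the harmonic frequencies come from there too; either member's barrier starts from the separated molecules; to get the zero-point-corrected energy, the harmonic vibrations' zero-point energy is added to the electronic energy.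

For the methoxycarbonyl member the barrier in electronic energy is 10.6 kcal/mol, for the cyanomethyl member it is 12.3 kcal/mol: the two lie 1.7 kcal/mol apart, and the methoxycarbonyl member has the lower barrier.

In the zero-point-corrected energy one finds a barrier of 11.7 kcal/mol for the methoxycarbonyl member and of 13.4 kcal/mol for the cyanomethyl member: the methoxycarbonyl member has the lower barrier, by 1.7 kcal/mol.

With the change of the kind of energy the methoxycarbonyl member's barrier moves by +1.1 kcal/mol and the cyanomethyl member's by +1.1 kcal/mol: taken as the cyanomethyl member's barrier less the methoxycarbonyl member's, the gap is +1.7 kcal/mol before the change and after, the same to the tenth.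

For the 837 pairs counted in this class, which 758 reactions make up, a single barrier moves by a median of 1.2 kcal/mol, the gap of a pair by a median of 0.1 kcal/mol, signs left aside; eight of ten gaps stay within 0.2 kcal/mol; of the 487 pairs with a called gap in electronic energy the order is the same in the zero-point-corrected energy for 466, the other way round for none and too close to call for 21; the class's count takes in this pair too.

With a further pair of the class in view, take the gap in electronic energy as the estimate of the gap in the zero-point-corrected energy, usually to within 0.2 kcal/mol; a single barrier is another matter: its median move, 1.2 kcal/mol, is at least twice the gap's, 0.1 kcal/mol; none of these numbers says how accurate the harmonic treatment is.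

With 0.0 kcal/mol, the move of this pair's gap lies within the allowance of 0.2 kcal/mol; and the order stands: the lower barrier is the methoxycarbonyl member's in electronic energy and in the zero-point-corrected energy.

How often such an estimate holds was counted on some computed cases of the class; for further cases it may hold less often.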